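Which bonds have to be made and which broken in `COC(=O)[C@@H:3]([CH3:5])[S@:8](C)=[O:4]>>COC(=O)[CH:3]=[CH2:5].C[S:8][OH:4]`?

The step drawn here, read from left to right, is a sulfoxide syn elimination.

What does the reactant carry at its reacting atoms? `COC(=O)[C@@H:3]([CH3:5])[S@:8](C)=[O:4]` is one molecule, a methyl ester with a sulfoxide group on the carbon next to the carbonyl carbon. That carbon is C3. It bears four different groups: the ester group, one hydrogen, a methyl group and S8. The methyl group is C5 with its three hydrogens, of which H5 is one. S8 bears three atoms as drawn: C3, the carbon of a second methyl group, and O4, which is doubly bonded to it. C3 and S8 are both drawn as stereocentres.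

Which bonds are lost? Two break in this step. H5-C5 breaks, which takes H5 off the methyl group. C3-S8 breaks, and the ester fragment parts from the sulfur fragment. The ester group and the methyl group on S8 carry no label, and none of their bonds changes.

What is new in the products? The step gives two molecules. In `[CH2:5]=[CH:3]C(=O)OC`, C5-C3 rises to a double bond: C3 now bears the ester group and one hydrogen, and C5 bears two hydrogens. In `C[S:8][OH:4]`, H5-O4 forms: O4 bears the former H5 and is singly bonded to S8, and S8 bears its methyl group and O4.

Barriers from the reactant at its lowest located minimum, in electronic energy, in the gas phase, on geometries optimised at B3LYP-D3(BJ)/def2-SVP. The barrier of this step: 18.6 kcal/mol at B3LYP-D3(BJ)/def2-SVP; 32.5 kcal/mol at ωB97M-V/def2-TZVP; the move, +13.9 kcal/mol. For that change the class's median is +12.1 kcal/mol over 48 steps computed alike; eight of ten lie between +10.3 kcal/mol and +13.9 kcal/mol; this step lies at the upper edge of that span. In eight of ten or more of these steps the class's median, added to the barrier at B3LYP-D3(BJ)/def2-SVP, gave the barrier at ωB97M-V/def2-TZVP to within 1.8 kcal/mol: on a next step of the class computed alike allow for that much. This step's own sum, 30.7 kcal/mol, misses its barrier at ωB97M-V/def2-TZVP by 1.8 kcal/mol: within the allowance; taken as it is, the barrier at B3LYP-D3(BJ)/def2-SVP misses that at ωB97M-V/def2-TZVP by 13.9 kcal/mol; this step is itself among the 48 steps counted.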